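`C[C:4](C)=[N+:6]=[N-:5].CC(=O)OCC[C:8]#[CH:9]`

The diazo carbon C4 of `C[C:4](C)=[N+:6]=[N-:5]` carries two methyl groups, and its neighbour N6 links it to the terminal nitrogen N5. The partner `CC(=O)OCC[C:8]#[CH:9]` is a terminal alkyne: C9 carries a hydrogen, while C8 carries a two-carbon chain that ends in the oxygen of an acetate ester. With both sides written out, the step is `C[C:4](C)=[N+:6]=[N-:5].CC(=O)OCC[C:8]#[CH:9]>>CC(=O)OCC[C:8]1=[CH:9][C:4](C)(C)[N:6]=[N:5]1`. The step drawn here, read from left to right, is a 1,3-dipolar cycloaddition of a diazo compound to an alkyne.

Two bonds form, C4-C9 and N5-C8, and the product contains a five-membered ring made of C4, N6, N5, C8 and C9. As drawn, C4-N6 drops to a single bond and C9-C8 drops to a double bond. The two methyl groups stay on C4, and the chain with its ester stays on C8. At the transition state, the reacting atoms form a ring of five atoms.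

How high does this saddle point stand above the two separated molecules? What reaction energy belongs to the step, and how far do these numbers differ from one level to another? The saddle point and the minima on both sides were optimised at B3LYP-D3(BJ)/def2-SVP, and each other level is a single point on those geometries. The level is B3LYP-D3(BJ)/def2-SVP in the gas phase, the energies are given in electronic energy and a barrier is counted from the separated molecules, unless something else is named. For the geometry's own level, the calculation gives a 6.4 kcal/mol barrier above the separated molecules, in electronic energy at B3LYP-D3(BJ)/def2-SVP in the gas phase, and the step comes with a reaction energy that comes to -58.4 kcal/mol between the separate, relaxed molecules of the two sides, in electronic energy at B3LYP-D3(BJ)/def2-SVP in the gas phase.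

What does the barrier come to with another basis set on the functional of the geometry? That single point yields a 5.4 kcal/mol barrier above the separated molecules, in electronic energy at B3LYP-D3(BJ)/6-31G(d)//B3LYP-D3(BJ)/def2-SVP in the gas phase. Beside this barrier stands a reaction energy that comes to -61.9 kcal/mol between the separate, relaxed molecules of the two sides, in electronic energy at B3LYP-D3(BJ)/6-31G(d)//B3LYP-D3(BJ)/def2-SVP in the gas phase. In electronic energy in the gas phase, the change from B3LYP-D3(BJ)/def2-SVP to B3LYP-D3(BJ)/6-31G(d)//B3LYP-D3(BJ)/def2-SVP moves the barrier, counted from the separated molecules, by 1.0 kcal/mol: the two values count as about the same.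

The next question concerns another functional, taken with the basis set of the geometry's level. Here the calculation arrives at a 6.1 kcal/mol barrier above the separated molecules, in electronic energy at PBE0-D3(BJ)/def2-SVP//B3LYP-D3(BJ)/def2-SVP in the gas phase. The two sides of the step are separated by a reaction energy that comes to -66.6 kcal/mol between the separate, relaxed molecules of the two sides, in electronic energy at PBE0-D3(BJ)/def2-SVP//B3LYP-D3(BJ)/def2-SVP in the gas phase. In electronic energy in the gas phase, the change from B3LYP-D3(BJ)/def2-SVP to PBE0-D3(BJ)/def2-SVP//B3LYP-D3(BJ)/def2-SVP moves the barrier, counted from the separated molecules, by 0.3 kcal/mol: the two values count as about the same.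

That functional can then be paired with a second basis set. This single point yields a 9.0 kcal/mol barrier above the separated molecules, in electronic energy at PBE0-D3(BJ)/def2-TZVP//B3LYP-D3(BJ)/def2-SVP in the gas phase. For the two sides of the step it gives a reaction energy that comes to -62.5 kcal/mol between the separate, relaxed molecules of the two sides, in electronic energy at PBE0-D3(BJ)/def2-TZVP//B3LYP-D3(BJ)/def2-SVP in the gas phase. In electronic energy in the gas phase, the change from B3LYP-D3(BJ)/def2-SVP to PBE0-D3(BJ)/def2-TZVP//B3LYP-D3(BJ)/def2-SVP raises the barrier, counted from the separated molecules, by 2.6 kcal/mol.

One level remains, and it differs from the geometry's level in both functional and basis set. On the same geometries the calculation gives an 11.4 kcal/mol barrier above the separated molecules, in electronic energy at ωB97X-D/6-311+G(d,p)//B3LYP-D3(BJ)/def2-SVP in the gas phase. With it comes a reaction energy that comes to -61.3 kcal/mol between the separate, relaxed molecules of the two sides, in electronic energy at ωB97X-D/6-311+G(d,p)//B3LYP-D3(BJ)/def2-SVP in the gas phase. In electronic energy in the gas phase, the change from B3LYP-D3(BJ)/def2-SVP to ωB97X-D/6-311+G(d,p)//B3LYP-D3(BJ)/def2-SVP raises the barrier, counted from the separated molecules, by 5.0 kcal/mol.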